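`CC(C)(C)/[CH:9]=[CH:4]/[CH2:5][N:8]=[N+:6]=[N-:7]`

The bonds to watch are N7-C9, which has to be made, and N8-C5, which has to be broken, in this reaction: `CC(C)(C)/[CH:9]=[CH:4]/[CH2:5][N:8]=[N+:6]=[N-:7]>>CC(C)(C)[C@@H:9]([CH:4]=[CH2:5])[N:7]=[N+:6]=[N-:8]`. As drawn, from left to right, this step is a [3,3]-sigmatropic shift of an allylic azide (Winstein rearrangement).

What do you have on the left? Read it from the tert-butyl group. That group sits on C9, which carries one hydrogen and is joined by a double bond to C4. C4 also carries one hydrogen, and the tert-butyl group and C5 are drawn trans across the double bond. C5 is a methylene carbon, and it holds the azide group through N8. Within that azide group, N8 is the neutral inner nitrogen, N6 is the central nitrogen with the formal plus charge, and N7 is the outer end with the formal minus charge.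

Where does the new bond go? N7, the free end of the azide group, bonds to C9, the carbon with the tert-butyl group. What happens along the carbons? N8-C5 breaks, and C5-C4 rises to a double bond. C4-C9 drops to a single bond.

And the nitrogens? Both nitrogen-nitrogen links are drawn as double bonds on each side of the arrow, and N6 keeps its formal plus charge. On the right, N8 is the outer end and bears the formal minus charge.

What is new in the product? C9 bears the azide group through N7, along with its hydrogen, the tert-butyl group and a vinyl group made of C4 and C5. With four different groups on it, C9 is a stereocentre, drawn with one defined configuration.

The geometries come from B3LYP-D3(BJ)/def2-SVP; the barriers, electronic energies in the gas phase, count from the reactant at its lowest located minimum. 26.6 kcal/mol at B3LYP/def2-SVP, 23.5 kcal/mol at B3LYP-D3(BJ)/def2-SVP: this step's barrier moves by -3.1 kcal/mol between the two. Of its class 46 steps are computed alike: for them that move has a median of -2.7 kcal/mol, and eight of ten lie between -2.9 kcal/mol and -2.3 kcal/mol: this step lies under the lower end of that span. Add the class's median to a barrier at B3LYP/def2-SVP: in eight of ten or more of these steps the sum lay within 0.4 kcal/mol of the barrier at B3LYP-D3(BJ)/def2-SVP; on a next step of the class allow for as much. For this step the sum is 23.9 kcal/mol and the barrier at B3LYP-D3(BJ)/def2-SVP 23.5 kcal/mol: 0.4 kcal/mol apart, within the allowance; that allowance is the span's longer side: a step can lie beyond the nearer end of the span and within the allowance; without the median added the miss is 3.1 kcal/mol; this step is one of the 46 steps counted.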